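Read off the drawing `C=[N:5][CH:9](N)[CH2:1][OH:6]`, the two reacting carbons are neighbours. C9 bears one hydrogen, an amino group and the nitrogen N5, and N5 is doubly bonded to a terminal methylene carbon. C1 is a methylene carbon that bears the hydroxyl oxygen O6 and nothing else of note.

What has to change to reach `C=[N:5][CH2:1][CH:9](N)[OH:6]`? The nitrogen and the oxygen swap carbons. C9-N5 breaks and C1-O6 breaks, while C9-O6 forms and C1-N5 forms. No hydrogen changes its partner, and the four reacting atoms make up a ring of four at the transition state.

What would one expect for the height of such a swap? The forecaster reasoned that both groups stay tied to the backbone while they exchange carbons. It reasoned that the electrons would be badly placed in such an arrangement, so the barrier should be beyond what a thermal reaction tolerates.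

Which of the two breaking bonds should have changed more at the transition state? The forecaster reasoned that the lone pair of the amino group could feed into C9 as N5 departs, so that the loss of N5 should be cheap. The forecaster thought that C1 has no such helper and that the hydroxyl oxygen should be a reluctant leaving group. It therefore expected C9-N5 to be the more broken of the two, with the oxygen still close to C1. In lengths, the forecaster pictured C9-N5 as the more stretched bond, and it expected C1-O6 to be somewhat the shorter.

How long are the four bonds at the saddle point? The calculation gives C9-N5 at 2.40 Å and C1-O6 at 1.97 Å and C9-O6 at 2.20 Å and C1-N5 at 2.05 Å at the transition state. On the nitrogen's old bond: the forecast of 2.08 Å for C9-N5 came out 0.32 Å too short. On the oxygen's old bond: the forecast of 1.95 Å for C1-O6 came out 0.02 Å too short, which counts as a hit.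

How far has each bond changed in this one picture? A word on the measure comes before the answer: the bond orders are of Wiberg's kind, in the IAO basis and the charges are IAO charges, at B3LYP-D3(BJ)/def2-SVP on the data set's geometries. For the two breaking bonds the calculation finds that C9-N5 stands at 84% of its change in bond order at the transition state, and C1-O6 stands at 62% of its change in bond order. On these two bonds: the blind forecast that C9-N5 would be further along than C1-O6 at the transition state holds: C9-N5 is further along than C1-O6 at the transition state. For the two forming bonds the calculation finds that C9-O6 stands at 19% of its change in bond order at the transition state, and C1-N5 stands at 36% of its change in bond order.

How do breaking and forming compare at each carbon? At the carbon with the amino group, C9-N5 is further along than C9-O6 at the transition state. At the methylene carbon, at the transition state, C1-O6 is further along than C1-N5.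

Where does the charge sit among the ring atoms? The calculation gives a charge of 0.15 e on C9 at the transition state and a charge of -0.75 e on O6. The other pair shows a charge of -0.09 e on C1 and a charge of -0.38 e on N5.

Which side does the saddle point look like? By the calculation, on average the four forming and breaking bonds stand at 50% of their change in bond order, and the transition state is central.

How high is the barrier? The convention comes before the number: barriers are counted from the reactant as the data set optimised it on its own; unless something else is named they are given in electronic energy, in the gas phase, at B3LYP-D3/TZVP. The RGD1 data set gives the energies, at B3LYP-D3/TZVP; ours, on the set's geometries, are the bond orders and charges, at B3LYP-D3(BJ)/def2-SVP; the set assigned the saddle point to this reaction with a trained classifier, and it reports no path followed from it at a DFT level. The data set lists this step in the opposite direction: the side told here as the reactant is the one that it lists as the product, and the barrier told here is counted from the data set's own energies of the saddle point and of that side. The calculation gives a 74.6 kcal/mol barrier in electronic energy at B3LYP-D3/TZVP in the gas phase (above the reactant as the data set optimised it on its own). On this height: the blind forecast of 58.0 kcal/mol for the barrier in electronic energy at B3LYP-D3/TZVP in the gas phase (above the reactant as the data set optimised it on its own) came out 16.6 kcal/mol too low.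

How do the two sides compare in energy? The calculation gives a -6.5 kcal/mol reaction energy in electronic energy at B3LYP-D3/TZVP in the gas phase (between the molecules of the two sides, each as the data set optimised it on its own). For the way back it gives a reverse barrier of 81.1 kcal/mol in electronic energy at B3LYP-D3/TZVP in the gas phase (above the product as the data set optimised it on its own).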